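`Clc1ccc(/[CH:1]=[S+:3]/[O-:9])cc1.FC(F)(F)[C:5]#[CH:7]>>FC(F)(F)[C:5]1=[CH:7][C@H:1](c2ccc(Cl)cc2)[S:3][O:9]1`

`CC(C)/[CH:1]=[S+:3]/[O-:9].FC(F)(F)[C:5]#[CH:7]>>CC(C)[C@H:1]1[S:3][O:9][C:5](C(F)(F)F)=[CH:7]1`

Taken from left to right as drawn, the one reaction is a 1,3-dipolar cycloaddition of a sulfine (a thiocarbonyl oxide) to an alkyne and so is the other.

The single change between the two structures is the group on C1: the 4-chlorophenyl member carries a 4-chlorophenyl group there, the isopropyl member an isopropyl group. On the left-hand side of each reaction stand two molecules. One is the sulfine, in which C1 is double-bonded to S3 and S3 bears O9, with a formal positive charge on S3 and a formal negative charge on O9. The other is the alkyne, with a triple bond between C5 and C7; C5 carries the trifluoromethyl group and C7 a hydrogen. On the right-hand side stands one molecule, with a ring of five atoms running C1, S3, O9, C5, C7 and back to C1. In both members C1-C7 and O9-C5 are new bonds. C1-S3 drops to a single bond, the C7-C5 triple bond is a double bond on the right-hand side, and the formal charges on S3 and O9 are gone. No link between labelled atoms is lost outright. The changed group sits directly on C1, one of the atoms whose bonds change, on both sides of each reaction. In the 4-chlorophenyl group the chlorine stands on the ring position opposite the carbon bound to C1; in the isopropyl group the central carbon is bound to C1 and bears two methyl groups.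

The four numbers rest on the structures optimised at B3LYP-D3(BJ)/def2-SVP; a reaction energy is, for both members, the difference between the separate, relaxed molecules of the two sides, left-hand side subtracted from right-hand side; neither the kind of energy nor the medium changes: each number is an electronic reaction energy in the gas phase; two reaction energies within 1.0 kcal/mol of each other are too close to call; otherwise the more negative one is named as the lower. At B3LYP-D3(BJ)/def2-SVP the reaction energy of the 4-chlorophenyl member is -65.6 kcal/mol and that of the isopropyl member -70.5 kcal/mol; the isopropyl member's reaction energy is the lower of the two, by 4.9 kcal/mol. The 4-chlorophenyl member has a reaction energy of -56.2 kcal/mol at ωB97M-V/def2-TZVP, the isopropyl member one of -57.6 kcal/mol; the two differ by 1.4 kcal/mol, with the isopropyl member the lower. The isopropyl member's reaction energy less the 4-chlorophenyl member's equals the energy of an exchange on paper, in which the isopropyl member's reaction runs forwards and the 4-chlorophenyl member's backwards. From B3LYP-D3(BJ)/def2-SVP to ωB97M-V/def2-TZVP, +9.4 kcal/mol is the shift of the 4-chlorophenyl member's reaction energy and +12.9 kcal/mol that of the isopropyl member's; that takes the difference from -4.9 kcal/mol to -1.4 kcal/mol: a change of 3.5 kcal/mol. For 566 pairs from 461 reactions of the class, 0.6 kcal/mol is the median size of a difference's change, 11.6 kcal/mol that of a reaction energy's shift; in eight pairs out of ten the change is 1.8 kcal/mol or less; for the 435 pairs that can be ranked at B3LYP-D3(BJ)/def2-SVP, the ranking at ωB97M-V/def2-TZVP is the same in 374, reversed in none and too close to call in 61; this pair is part of that count. In the case of one more pair from this class, estimate the difference at ωB97M-V/def2-TZVP by the one at B3LYP-D3(BJ)/def2-SVP; eight times out of ten the two lie within 1.8 kcal/mol; in 374 of the 435 ranked pairs the lower member stays the same; for a single reaction energy the median shift is 11.6 kcal/mol, two times the difference's 0.6 kcal/mol or more; whether either level is right in itself, these counts do not say. For this pair the rule is off by 3.5 kcal/mol, a miss outside the 1.8 kcal/mol that covers eight pairs in ten; the isopropyl member stays the lower member, at B3LYP-D3(BJ)/def2-SVP and at ωB97M-V/def2-TZVP.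

How often such an estimate holds was counted on some computed cases of the class; for further cases it may hold less often.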